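Which atoms make up the ring in which the bonds change? The step is `N#C[C:1]#[N+:6][O-:9].CC/[CH:5]=[CH:7]/[N+](=O)[O-]>>CC[C@@H:5]1[O:9][N:6]=[C:1](C#N)[C@H:7]1[N+](=O)[O-]`, and at its transition state the reacting atoms form a ring of five atoms: C1, N6 and O9 from the nitrile oxide, C5 and C7 from the alkene. C1 carries the cyano group and is triply bonded to N6. N6 bears a formal positive charge and O9 a formal negative charge.

Which end of the alkene meets which end of the three-atom unit? C5 carries the ethyl group and C7 carries the nitro group. The product as drawn joins C1 to C7 and O9 to C5. The carbon with the cyano group therefore ends up bonded to the carbon with the nitro group, and the ring oxygen is bonded to the carbon with the ethyl group.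

Which bonds change as drawn? Two bonds form: C1-C7 and O9-C5. C1-N6 drops to a double bond, and C7-C5 drops to a single bond. N6-O9 is drawn single on both sides of the arrow. The ring of the product bears no formal charge.

What stands at the end of the step? The product is a five-membered ring of three carbons, one nitrogen and one oxygen, with N6 doubly bonded to C1. The cyano group sits on C1, the nitro group on C7 and the ethyl group on C5. C5 and C7 are both stereocentres in the product, each with one hydrogen.

How high is the barrier of this step?

No structure was relaxed in a solvent: each number there rests on single points at the gas-phase geometries and is set against the gas phase; energies are electronic, at B3LYP-D3(BJ)/def2-SVP, the barrier counted from the complex of the two partners; 0.5 kcal/mol or less counts as about the same.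

The calculation finds a barrier of 16.0 kcal/mol in the gas phase for this step.

In the conductor-like model acetonitrile lowers the barrier by 0.1 kcal/mol and toluene lowers it by 0.1 kcal/mol: both count as about the same as in the gas phase.

In SMD acetonitrile lowers the barrier by 0.2 kcal/mol and toluene raises it by 0.5 kcal/mol: both count as about the same as in the gas phase.

For toluene SMD leaves the barrier 0.6 kcal/mol above the conductor-like model's, the larger of the two gaps between the models.

Charges are IAO charges.

The labelled atoms are C1, N6 and O9 of the nitrile oxide and C5 and C7 of the alkene, and at them C1-C7 and O9-C5 form, C1-N6 drops to a double bond and C7-C5 drops to a single bond.

Signs aside, the labelled atoms bear 0.16 e less charge at the transition state than at the reactant end of the path.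

In every 100 steps computed alike whose labelled atoms bear over 0.10 e less charge, signs aside, at the transition state, acetonitrile in the conductor-like model lowers the barrier in 31, raises it in 32 and leaves it about the same in 37: this step belongs to the 37 with about the same barrier; in SMD acetonitrile leaves this step's barrier about the same.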